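`C=C1C[CH2:1]C1.N=[C:2]=[NH:5]`

Making C1-C2 and N5-H1 and breaking C1-H1 is the task set by `C=C1C[CH2:1]C1.N=[C:2]=[NH:5]>>[H]/N=[C:2](/[NH2:5])[CH:1]1CC(=C)C1`. A carbon-carbon bond forms, a hydrogen-nitrogen bond forms, a carbon-hydrogen bond breaks and a carbon-nitrogen double bond becomes a single bond: this pattern the step shares with the other members of its class, steps that start from two molecules, all from a public data set, all recomputed alike. The sorting looks at the changing bonds and at which of them share an atom, at nothing beyond in the molecules; the members hold up to 10 non-hydrogen atoms.

What does the hydrocarbon bring? It is methylenecyclobutane, a ring of four carbons with an exocyclic methylene group on one ring carbon, five carbons in all. C1 stands across the ring from that carbon. It is joined to two ring methylene carbons and bears two hydrogens, H1 and one other.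

What does the second molecule bring? It is carbodiimide. Its central carbon, C2, has a double bond to each of two nitrogens and carries no hydrogen. Each nitrogen bears one hydrogen, and N5 is one of the two.

Where do the reacting atoms go? H1 passes from C1 to N5, and C1 bonds to C2. In the same step, C2-N5 drops to a single bond. At the saddle point, the reacting atoms C1, C2, N5 and H1 form a ring of four atoms.

What is new in the product? An amidine group now stands on the carbocycle at C1, which keeps one hydrogen. C2 bears C1, the imine nitrogen with its hydrogen, and N5 as an amino nitrogen with two hydrogens.

Gas phase, electronic energies, barriers from the separated molecules; the geometries come from B3LYP-D3(BJ)/def2-SVP. This step's barrier reads 69.6 kcal/mol at B3LYP-D3(BJ)/def2-SVP and 73.2 kcal/mol at ωB97M-V/def2-TZVP, a move by +3.6 kcal/mol. Of its class 76 steps are computed alike: for them that move has a median of +3.7 kcal/mol, and eight of ten lie between +1.5 kcal/mol and +6.8 kcal/mol: this step lies inside that span. With the median of the class added, the barrier at B3LYP-D3(BJ)/def2-SVP met the one at ωB97M-V/def2-TZVP within 3.1 kcal/mol in eight of ten or more of the counted steps; the same sum and allowance serve for a next step computed alike. For this step the sum of 69.6 kcal/mol and the median is 73.3 kcal/mol; the barrier at ωB97M-V/def2-TZVP is 73.2 kcal/mol, 0.1 kcal/mol away, within the allowance; without the median the distance is 3.6 kcal/mol. This step belongs to the 76 steps counted.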